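Which bonds have to be made and broken, between which named atoms, in the step `C[C:10]1=[CH:5][CH2:6][C:7](c2cc(F)cc(F)c2)=[CH:8][CH2:1]1>>C[c:10]1[cH:5][cH:6][c:7](-c2cc(F)cc(F)c2)[cH:8][cH:1]1.[H][H]`? The step drawn here, read from left to right, is a loss of dihydrogen from a cyclohexa-1,4-diene to an arene. The bond to be made is H6-H1, and the bonds to be broken are C6-H6 and C1-H1: one bond forms and two break. The reactant is a six-membered carbon ring with two methylene carbons, C6 and C1, which stand opposite each other across the ring. C6 carries H6 and a second hydrogen; C1 carries H1 and a second hydrogen. Two short carbon bridges join these methylene carbons. In one bridge, C5 carries one hydrogen and is double-bonded to C10, and C10 carries a methyl group. In the other bridge, C8 carries one hydrogen and is double-bonded to C7, and C7 carries an aryl group: a phenyl ring with two fluorine atoms, each meta to the bond to C7. C10 and C7 also stand opposite each other across the ring. The hydrogen atoms H6 and H1 leave the ring as one molecule, `[H][H]`. Four ring bonds drawn as single in the reactant, C6-C5, C6-C7, C10-C1 and C1-C8, gain double-bond character. C5-C10 and C8-C7, double bonds as drawn, drop in bond order to arene ring bonds. New in the product `C[c:10]1[cH:5][cH:6][c:7](-c2cc(F)cc(F)c2)[cH:8][cH:1]1` is the arene ring in place of the diene ring: C6 and C1 now each bear one hydrogen. On geometries from B3LYP-D3(BJ)/def2-SVP throughout: electronic energies in the gas phase, with barriers from the reactant at its lowest located minimum. At M06-2X/def2-TZVP this step's barrier is 51.0 kcal/mol, at ωB97M-V/def2-TZVP 50.1 kcal/mol: a move by -0.9 kcal/mol. Its class, 73 steps computed alike, has a median of -0.7 kcal/mol for that change, with eight of ten from -0.9 kcal/mol to -0.4 kcal/mol: this step lies at the lower edge of that span. Add the class's median to a barrier at M06-2X/def2-TZVP: in eight of ten or more of these steps the sum lay within 0.3 kcal/mol of the barrier at ωB97M-V/def2-TZVP; on a next step of the class allow for as much. This step's own sum, 50.3 kcal/mol, misses its barrier at ωB97M-V/def2-TZVP by 0.2 kcal/mol: within the allowance; with nothing added the two barriers lie 0.9 kcal/mol apart; this step is one of the 73 steps counted.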